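`CO[C:3]1=[CH:5][CH:9]=[CH:2]C1.FC(F)(F)[CH:4]=[O:7]>>CO[C@@:3]12C[C@@H:2]([CH:9]=[CH:5]1)[O:7][C@@H:4]2C(F)(F)F`

`CO[C:3]1=[CH:5][CH:9]=[CH:2]C1.C[CH:4]=[O:7]>>CO[C@@:3]12C[C@@H:2]([CH:9]=[CH:5]1)[O:7][C@@H:4]2C`

Each of the two reactions drawn here, read from left to right, is a hetero-Diels-Alder reaction of a diene with a heterodienophile.

Same in both: the diene, a cyclopentadiene whose five-membered ring is C3, C5, C9, C2 and one unlabelled methylene carbon, with a methoxy group on C3. Its double bonds are C3-C5 and C9-C2, and its ends, C3 and C2, are also linked through that methylene carbon. The partner is an aldehyde in both cases: carbonyl carbon C4, doubly bonded to O7, with one hydrogen on C4. In the trifluoromethyl member it is trifluoroacetaldehyde; in the methyl member, acetaldehyde.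

Two bonds form in both members: C3-C4 and C2-O7. No bond breaks outright. C4-O7 drops to a single bond, C3-C5 and C9-C2 each drop to a single bond, and C5-C9 rises to a double bond.

The one group that changes is the group on C4: trifluoromethyl in one member, methyl in the other. It sits directly on a reacting atom, C4 being the carbon end of the new bond C3-C4.

Each product is a bridged bicycle: a new six-membered ring of C3, C4, O7, C2, C9 and C5, with the old methylene carbon bridging C3 and C2. The methoxy group stays on C3.

The energies at both levels rest on the geometries optimised at B3LYP-D3(BJ)/def2-SVP; a barrier means, for both members, the height above the separated molecules; no lower barrier is named where the two lie within 1.0 kcal/mol; the kind of energy and the medium stay the same throughout: electronic energy, in the gas phase. Each member's transition state is the exo one; the endo paths are not compared here. The trifluoromethyl member's barrier stands at 10.9 kcal/mol and the methyl member's at 21.8 kcal/mol at B3LYP-D3(BJ)/def2-SVP, a gap of 10.9 kcal/mol with the trifluoromethyl member as the lower. At B3LYP-D3(BJ)/def2-TZVP the barrier is 16.7 kcal/mol for the trifluoromethyl member and 25.9 kcal/mol for the methyl member, a gap of 9.2 kcal/mol with the trifluoromethyl member as the lower. With the change of level the trifluoromethyl member's barrier moves by +5.8 kcal/mol and the methyl member's by +4.1 kcal/mol; taken as the methyl member's barrier less the trifluoromethyl member's, the gap is +10.9 kcal/mol at B3LYP-D3(BJ)/def2-SVP and +9.2 kcal/mol at B3LYP-D3(BJ)/def2-TZVP, a move of 1.7 kcal/mol. Taking the counted pairs of the class together, 509 pairs of 516 reactions, a single barrier moves by a median of 3.8 kcal/mol, the gap of a pair by a median of 0.3 kcal/mol, signs left aside; eight of ten gaps keep within 0.9 kcal/mol; 357 of the pairs have a gap that is called at B3LYP-D3(BJ)/def2-SVP: at B3LYP-D3(BJ)/def2-TZVP the order is kept in 334 of these, turned round in 1 and too close to call in 22; this pair is among those counted. For a further pair of this class, the gap at B3LYP-D3(BJ)/def2-SVP carries over to B3LYP-D3(BJ)/def2-TZVP as it is, within 0.9 kcal/mol in eight cases of ten; a single barrier is another matter: its median move, 3.8 kcal/mol, is at least twice the gap's, 0.3 kcal/mol; none of these numbers says how accurate either level is. With 1.7 kcal/mol, the move of this pair's gap lies beyond the 0.9 kcal/mol that eight of ten keep; and the order stands: the lower barrier is the trifluoromethyl member's at B3LYP-D3(BJ)/def2-SVP and at B3LYP-D3(BJ)/def2-TZVP.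

How often such an estimate holds was counted on some computed cases of the class; for further cases it may hold less often.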